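How high is the barrier of this step, and how far does the number differ from one level of theory to another?

In `CC[C:4]([CH:2]=[CH2:9])=[CH2:8].C[C:6]([N+](=O)[O-])=[CH2:3]>>CC[C:4]1=[CH:2][CH2:9][C@@:6](C)([N+](=O)[O-])[CH2:3][CH2:8]1`, the bonds to be made are C9-C6 and C8-C3. C9-C2, C4-C8 and C6-C3 each drop to a single bond, and C2-C4 rises to a double bond. C6 carries the nitro group and a methyl group, and C4 carries the ethyl group. In the product, C4, C2, C9, C6, C3 and C8 make up a six-membered ring. The step drawn here, read from left to right, is a Diels-Alder reaction.

The saddle point is exo, with the reacting atoms in a ring of six atoms. It and the minima on both sides were optimised once, at B3LYP-D3(BJ)/def2-SVP in the gas phase, and every other level below is a single point on those geometries. So there are three things to ask. How high does the saddle point stand? What energy separates the two sides of the arrow? And by how much do these numbers differ from level to level?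

What follows is electronic energy at B3LYP-D3(BJ)/def2-SVP in the gas phase, with each barrier counted from the separated molecules, wherever nothing else is named. For the saddle point, the calculation gives a barrier that comes to 9.3 kcal/mol above the separated molecules, in electronic energy at B3LYP-D3(BJ)/def2-SVP in the gas phase. For the whole step, it finds a reaction energy that comes to -49.9 kcal/mol between the separate, relaxed molecules of the two sides, in electronic energy at B3LYP-D3(BJ)/def2-SVP in the gas phase.

Now take the other levels one name at a time, beginning with B3LYP-D3(BJ)/def2-TZVP. On those geometries the calculation yields a barrier that comes to 13.1 kcal/mol above the separated molecules, in electronic energy at B3LYP-D3(BJ)/def2-TZVP//B3LYP-D3(BJ)/def2-SVP in the gas phase. The step as a whole comes with a reaction energy that comes to -41.9 kcal/mol between the separate, relaxed molecules of the two sides, in electronic energy at B3LYP-D3(BJ)/def2-TZVP//B3LYP-D3(BJ)/def2-SVP in the gas phase. As for the shift, with B3LYP-D3(BJ)/def2-SVP as the reference, B3LYP-D3(BJ)/def2-TZVP//B3LYP-D3(BJ)/def2-SVP gives a barrier, counted from the separated molecules, that is 3.8 kcal/mol higher, in electronic energy in the gas phase.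

What about B3LYP/6-31G(d)? Here the saddle point stands at a barrier that comes to 18.6 kcal/mol above the separated molecules, in electronic energy at B3LYP/6-31G(d)//B3LYP-D3(BJ)/def2-SVP in the gas phase. Across the arrow, the calculation has a reaction energy that comes to -40.9 kcal/mol between the separate, relaxed molecules of the two sides, in electronic energy at B3LYP/6-31G(d)//B3LYP-D3(BJ)/def2-SVP in the gas phase. In terms of the shift, with B3LYP-D3(BJ)/def2-SVP as the reference, B3LYP/6-31G(d)//B3LYP-D3(BJ)/def2-SVP gives a barrier, counted from the separated molecules, that is 9.3 kcal/mol higher, in electronic energy in the gas phase.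

The next name brings two levels, and M06-2X/6-31G(d) comes up now. On the same geometries the calculation returns a barrier that comes to 12.1 kcal/mol above the separated molecules, in electronic energy at M06-2X/6-31G(d)//B3LYP-D3(BJ)/def2-SVP in the gas phase. The full step carries a reaction energy that comes to -55.0 kcal/mol between the separate, relaxed molecules of the two sides, in electronic energy at M06-2X/6-31G(d)//B3LYP-D3(BJ)/def2-SVP in the gas phase. For the shift, with B3LYP-D3(BJ)/def2-SVP as the reference, M06-2X/6-31G(d)//B3LYP-D3(BJ)/def2-SVP gives a barrier, counted from the separated molecules, that is 2.8 kcal/mol higher, in electronic energy in the gas phase.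

Then comes M06-2X/def2-TZVP. On those geometries we get a barrier that comes to 16.2 kcal/mol above the separated molecules, in electronic energy at M06-2X/def2-TZVP//B3LYP-D3(BJ)/def2-SVP in the gas phase. From one side of the arrow to the other there is a reaction energy that comes to -48.2 kcal/mol between the separate, relaxed molecules of the two sides, in electronic energy at M06-2X/def2-TZVP//B3LYP-D3(BJ)/def2-SVP in the gas phase. Turning to the shift, with B3LYP-D3(BJ)/def2-SVP as the reference, M06-2X/def2-TZVP//B3LYP-D3(BJ)/def2-SVP gives a barrier, counted from the separated molecules, that is 6.9 kcal/mol higher, in electronic energy in the gas phase.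

One name remains, PBE0-D3(BJ)/def2-TZVP. The saddle point now comes out with a barrier that comes to 10.9 kcal/mol above the separated molecules, in electronic energy at PBE0-D3(BJ)/def2-TZVP//B3LYP-D3(BJ)/def2-SVP in the gas phase. The whole step has a reaction energy that comes to -53.0 kcal/mol between the separate, relaxed molecules of the two sides, in electronic energy at PBE0-D3(BJ)/def2-TZVP//B3LYP-D3(BJ)/def2-SVP in the gas phase. And for this last shift, with B3LYP-D3(BJ)/def2-SVP as the reference, PBE0-D3(BJ)/def2-TZVP//B3LYP-D3(BJ)/def2-SVP gives a barrier, counted from the separated molecules, that is 1.6 kcal/mol higher, in electronic energy in the gas phase.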